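Let us put the reaction on the board and read it slowly. `CC(=O)O[C@@H:1]1[CH:8]=[C:3](C(F)(F)F)[O:9]1>>CC(=O)O/[CH:1]=[CH:8]/[C:3](C(F)(F)F)=[O:9]` On the left, the reactant holds a four-membered ring. Going round it we meet C1, C8, C3 and O9. C1 is a saturated ring carbon: it bears a hydrogen and the acetoxy group, and it is bonded to O9. C3 bears the trifluoromethyl group and is also bonded to O9, so the ring oxygen bridges the two substituted carbons. C8 stands between them with a single hydrogen, and as drawn it is joined to C3 by the ring's double bond. On the right, the ring is gone. The acetoxy group still sits on C1, the trifluoromethyl group still sits on C3, and O9 now belongs to C3 alone, as a carbonyl oxygen.

As drawn, from left to right, this step is a four-electron ring opening of a 2H-oxete.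

Now we read the two drawings against each other. O9-C1 breaks. O9-C3 rises to a double bond. C8-C1 rises to a double bond. C3-C8 drops to a single bond.

We need our terms on the board too. For the bonds, the bond orders are of Wiberg's kind, in the IAO basis. For the energies, energies are given in electronic energy at B3LYP-D3(BJ)/def2-SVP in the gas phase, unless something else is named, and a barrier is counted from the minimum at the reactant end of the path.

Let us keep our eyes on O9-C1 along the path. At 23% of the stretch of the path in which the bonds change the electronic energy at B3LYP-D3(BJ)/def2-SVP in the gas phase is 9.5 kcal/mol above the minimum at the reactant end of the path, with O9-C1 at 1.72 Å (bond order 0.71).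

At what point of the stretch is this bond half changed? O9-C1 is half changed at 53% of the stretch of the path in which the bonds change.

Where does the transition state lie? The transition state lies at 54% of that stretch.

And what kind of transition state do we have, judged by the bonds? Judged by how far the bond change has come at the transition state, 51% (under 40% early, over 60% late), the transition state is central; the per cent of the stretch says where it lies on the way, which is another measure.

How high is the barrier? The calculation finds a barrier in electronic energy above the minimum at the reactant end of the path at B3LYP-D3(BJ)/def2-SVP in the gas phase that comes to 14.4 kcal/mol. Beside it stands a barrier in electronic energy above the minimum at the reactant end of the path at ωB97M-V/def2-TZVP//B3LYP-D3(BJ)/def2-SVP in the gas phase that comes to 17.4 kcal/mol.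

The path runs in one stage.

We return to O9-C1 on the far side of the transition state. At 99% of the stretch of the path in which the bonds change the electronic energy at B3LYP-D3(BJ)/def2-SVP in the gas phase is 2.9 kcal/mol above the minimum at the reactant end of the path, with O9-C1 at 2.30 Å (bond order 0.12).

At 99% of that stretch the path is not yet at its end: the energy there lies 33.2 kcal/mol above the minimum at the product end of the path.

For the whole step, the calculation has a reaction energy of -30.3 kcal/mol in electronic energy between the minima at the two ends of the path at B3LYP-D3(BJ)/def2-SVP in the gas phase.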